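How high is the barrier between the two reactants of this step and their product? The reaction as drawn is `[CH:3]([C@@H]1c2c(CC1)cc(cc2)OCCc1nc(-c2ccccc2)oc1C)C(=O)O.C(OC)([CH:2]=[CH2:1])=O>>c1c(ccc2[C@@H]([C@@H:3](C(O)=O)[CH2:1][CH:2]C(OC)=O)CCc21)OCCc1nc(oc1C)-c1ccccc1`.

The change drawn is an addition of a carbon radical to an alkene that carries an acceptor group.

Start with the drawing. In the substrate, the radical centre C3 bears one hydrogen and a carboxylic acid group, and it is joined to a ring carbon of a five-membered ring fused to a benzene ring. The ether side chain on that benzene ring, with its oxazole bearing methyl and phenyl groups, stands on no reacting atom. In the methyl acrylate, C1 is the methylene end of the alkene and C2 carries the ester group. The product shows what must change. One bond forms, C3-C1, and C1-C2 turns into a single bond. The radical centre of the product is C2, next to the ester group.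

Two questions of geometry are open. How far apart are C3 and C1 in the transition state, and how long is C1-C2 in that structure? The methyl acrylate among the reactants has a C1-C2 length of 1.33 Å at the path's start. The saddle point shows a C3-C1 distance of 2.24 Å at the saddle, with a C1-C2 length of 1.36 Å in the transition structure. The optimised product has C3-C1 measuring 1.54 Å at the end of the path, with C1-C2 at 1.48 Å at the product end.

Now the energies. For these, the zero is the partners' complex, with gas-phase electronic energy.

The energies and geometries were taken from a neural network potential, OrbMol v2.

For the climb to the saddle point, the calculation finds a barrier of 7.2 kcal/mol. And where does the step finish? The two sides of the step differ by a reaction energy that comes to -21.5 kcal/mol from the first minimum to the last. The start is one located arrangement of the partners, in one conformer, which need not be the lowest. The potential was built to copy ωB97M-V in def2-TZVPD.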